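Exam question: by what path does the reaction `N[O:6][C:1](N)=O.C[CH:4]=[CH2:3]>>C[CH:4]([C:1](N)=O)[CH2:3][O:6]N` run, and how high is its barrier?

The bonds change in a ring of four atoms: C1, O6, C3 and C4. Two of these atoms come from each partner. In the first reactant, `N[O:6][C:1](N)=O`, C1 is a carbonyl carbon that also carries an amino group, and it is joined to O6, which carries a second amino group. In the second reactant, `C[CH:4]=[CH2:3]`, C4 is the double-bond carbon with the methyl group and C3 is the methylene end. The ring thus holds one single bond of the first molecule and the double bond of the second, and its two remaining sides are the bonds to be made. C4-C1 forms, C3-O6 forms, C1-O6 breaks, and C4-C3 drops to a single bond. The result as drawn is `C[CH:4]([CH2:3][O:6]N)[C:1](N)=O`, in which C4 carries the carbonyl carbon beside the methyl group and C3 carries O6 with its amino group. The nitrogen atoms and the carbonyl oxygen stand outside the list of bonds that change.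

Three things stay open. Where on the path does the transition state lie? How high is it? Do the bonds change together or one after the other?

The path is now followed onward from the reactant end. The level is B3LYP-D3(BJ)/def2-SVP in the gas phase and the energies are given in electronic energy, unless something else is named; a barrier is counted from the complex of the two partners. The bond orders are of Wiberg's kind, in the IAO basis. Three lengths in the ring are the ones to watch: C4-C1 and C3-O6, which are gaps between the partners in the reactants, and C1-O6, which is a drawn bond. 2% into the stretch of the path in which the bonds change, the electronic energy at B3LYP-D3(BJ)/def2-SVP in the gas phase stands at 29.7 kcal/mol above the complex of the two partners; C4-C1 is 2.45 Å long (bond order 0.04), C3-O6 is 2.25 Å long (0.03), C1-O6 is 1.43 Å long (0.92).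

Next to look at is the top of the climb, the saddle point of the ring. The transition state comes at 40% of the stretch of the path in which the bonds change. Judged by how far the bond changes have come, the transition state is central. What lengths does the ring have there? 40% into the stretch of the path in which the bonds change, the electronic energy at B3LYP-D3(BJ)/def2-SVP in the gas phase stands at 59.4 kcal/mol above the complex of the two partners; C4-C1 is 2.02 Å long (bond order 0.41), C3-O6 is 1.95 Å long (0.37), C1-O6 is 1.69 Å long (0.57).

Now the height of that saddle point. The climb comes out as a barrier in electronic energy above the complex of the two partners at B3LYP-D3(BJ)/def2-SVP in the gas phase that comes to 59.4 kcal/mol. Beside it stands a barrier in electronic energy above the complex of the two partners at ωB97M-V/def2-TZVP//B3LYP-D3(BJ)/def2-SVP in the gas phase that comes to 64.2 kcal/mol.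

Now the sequence of the bond changes. Each change has its own midpoint on the stretch: C4-C1 is half changed at 44% of the stretch of the path in which the bonds change, C1-O6 is half changed at 45% of that stretch, and C3-O6 is half changed at 47% of that stretch. Along the path the bonds change in one stage, and along the path C4-C1 and C1-O6 change together.

One more point remains to read, with the same three lengths, at the close of that stretch. 100% into the stretch of the path in which the bonds change, the electronic energy at B3LYP-D3(BJ)/def2-SVP in the gas phase stands at 7.3 kcal/mol above the complex of the two partners; C4-C1 is 1.56 Å long (bond order 0.92), C3-O6 is 1.44 Å long (0.94), C1-O6 is 2.14 Å long (0.09). The point at 100% of that stretch is not the path's end: its energy stands 15.1 kcal/mol above the minimum at the product end of the path. The calculation finds a -7.8 kcal/mol reaction energy in electronic energy between the minima at the two ends of the path at B3LYP-D3(BJ)/def2-SVP in the gas phase.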